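Let us start with what stands on the board: `CCC[C:6](=[C:4]=[O:8])[C:7](C)=[O:3].C[C:10]#[CH:9]>>CCC[c:6]1[c:4](=[O:8])[c:10](C)[cH:9][o:3][c:7]1C`. C6 carries a propyl chain and sits between two carbons: C4, the ketene carbon with its oxygen O8, and C7, which bears a methyl group and the carbonyl oxygen O3. On the alkyne, C10 carries a methyl group and C9 carries a hydrogen. Two bonds form: O3-C9 closes at one end and C4-C10 closes at the other. In the drawn product, C7-C6 rises to a double bond, while O3-C7 and C6-C4 each drop to a single bond and C9-C10 drops from a triple to a double bond.

The step drawn here, read from left to right, is a [4+2] cycloaddition of an alpha-oxoketene with an alkyne to a 4H-pyran-4-one.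

How high is the barrier of this step, and which number do we mean when we say so? How far does that number move when we change the kind of energy, the method or the surroundings?

We need a convention before we write anything down: unless something else is named, an energy here is an electronic energy at ωB97M-V/def2-TZVP on geometries from B3LYP-D3(BJ)/def2-SVP in the gas phase, and a barrier is counted from the separated molecules. On that footing, the calculation finds a 27.1 kcal/mol barrier in electronic energy above the separated molecules at ωB97M-V/def2-TZVP//B3LYP-D3(BJ)/def2-SVP in the gas phase.

Now we keep the saddle point and change the kind of energy. Zero-point energy comes in first, and we have a 28.4 kcal/mol barrier in electronic energy with zero-point energy above the separated molecules at ωB97M-V/def2-TZVP//B3LYP-D3(BJ)/def2-SVP in the gas phase. The enthalpy of activation is the difference in enthalpy between the transition state and the separated molecules, the heat taken up at constant pressure on reaching that point. For this step we write down a 27.7 kcal/mol barrier in enthalpy above the separated molecules at ωB97M-V/def2-TZVP//B3LYP-D3(BJ)/def2-SVP in the gas phase. Next comes a 40.6 kcal/mol barrier in free energy (harmonic, 1 atm) above the separated molecules at ωB97M-V/def2-TZVP//B3LYP-D3(BJ)/def2-SVP in the gas phase. The low modes get their own treatment in a 40.6 kcal/mol barrier in free energy (low modes after Grimme, 1 atm) above the separated molecules at ωB97M-V/def2-TZVP//B3LYP-D3(BJ)/def2-SVP in the gas phase. The standard state is the remaining switch, and we find a 38.7 kcal/mol barrier in free energy (harmonic, 1 M) above the separated molecules at ωB97M-V/def2-TZVP//B3LYP-D3(BJ)/def2-SVP in the gas phase. Its partner on the board is a 38.7 kcal/mol barrier in free energy (low modes after Grimme, 1 M) above the separated molecules at ωB97M-V/def2-TZVP//B3LYP-D3(BJ)/def2-SVP in the gas phase.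

Let us go back to the bare electronic energy, hold the geometries and change the method. With the saddle point and the minima on both sides kept as optimised at B3LYP-D3(BJ)/def2-SVP, the barrier in electronic energy above the separated molecules in the gas phase comes to 20.2 kcal/mol at B3LYP-D3(BJ)/def2-SVP, 24.1 kcal/mol at B3LYP-D3(BJ)/def2-TZVP, 24.7 kcal/mol at ωB97X-D/def2-SVP, 28.4 kcal/mol at ωB97X-D/def2-TZVP and 27.1 kcal/mol at ωB97M-V/def2-TZVP. Taken one at a time, going from B3LYP-D3(BJ)/def2-SVP to B3LYP-D3(BJ)/def2-TZVP//B3LYP-D3(BJ)/def2-SVP, in electronic energy in the gas phase, raises the barrier, counted from the separated molecules, by 3.9 kcal/mol. In the second comparison, going from B3LYP-D3(BJ)/def2-SVP to ωB97X-D/def2-SVP//B3LYP-D3(BJ)/def2-SVP, in electronic energy in the gas phase, raises the barrier, counted from the separated molecules, by 4.5 kcal/mol. And in the third, going from B3LYP-D3(BJ)/def2-SVP to ωB97X-D/def2-TZVP//B3LYP-D3(BJ)/def2-SVP, in electronic energy in the gas phase, raises the barrier, counted from the separated molecules, by 8.2 kcal/mol.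

The surroundings come last. We take one solvent with two continuum treatments: going from the gas phase to a conductor-like polarizable continuum model of toluene at B3LYP-D3(BJ)/def2-SVP, in electronic energy, raises the barrier, counted from the separated molecules, by 1.6 kcal/mol, and going from the gas phase to the SMD (solvation model based on density) continuum model of toluene at B3LYP-D3(BJ)/def2-SVP, in electronic energy, raises the barrier, counted from the separated molecules, by 2.0 kcal/mol. We then do the same for a second solvent: going from the gas phase to a conductor-like polarizable continuum model of acetonitrile at B3LYP-D3(BJ)/def2-SVP, in electronic energy, raises the barrier, counted from the separated molecules, by 2.8 kcal/mol, and going from the gas phase to the SMD (solvation model based on density) continuum model of acetonitrile at B3LYP-D3(BJ)/def2-SVP, in electronic energy, raises the barrier, counted from the separated molecules, by 3.2 kcal/mol.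

Where does the step lead? We find a reaction energy in electronic energy between the minima at the two ends of the path at ωB97M-V/def2-TZVP//B3LYP-D3(BJ)/def2-SVP in the gas phase that comes to -56.3 kcal/mol. We also have a reaction energy in electronic energy between the minima at the two ends of the path at B3LYP-D3(BJ)/def2-SVP in the gas phase that comes to -61.6 kcal/mol.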